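Start at the reactant end of the path, where the two molecules stand as drawn: `FC(F)[CH2:3][OH:7].Fc1c(F)c(F)c(C[CH:6]=[O:9])c(F)c1F>>FC(F)[CH:3]=[O:7].Fc1c(F)c(F)c(C[CH2:6][OH:9])c(F)c1F`.

As drawn, from left to right, this step is an uncatalysed transfer of two hydrogens from an alcohol to a carbonyl group.

Read it the way you read any scheme on a group-meeting slide. In the alcohol, C3 carries O7, H7 sits on O7, and H3 is one of the two hydrogens on C3; the difluoromethyl group stands on C3 as well. In the aldehyde, C6 is the carbonyl carbon and O9 its oxygen, and a methylene group links C6 to a benzene ring with five fluorines on it. Now the right-hand side. There C3 is the carbonyl carbon of a new aldehyde, with O7 as its oxygen, while C6 carries the former H3 and O9, with the former H7 on O9. The two molecules have swapped jobs: the alcohol has become an aldehyde and the aldehyde has become an alcohol. Two bonds form, H3-C6 and H7-O9, and two break, H3-C3 and O7-H7. C3-O7 rises to a double bond and C6-O9 drops to a single bond. H3 goes from carbon to carbon, H7 goes from oxygen to oxygen, and the fluorines stay where they are on both sides.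

From here on, the calculation takes over. The bond orders are of Wiberg's kind, in the IAO basis. What follows is electronic energy at B3LYP-D3(BJ)/def2-SVP in the gas phase, with each barrier counted from the complex of the two partners, wherever nothing else is named.

The atoms to watch are H3 and H7. In the calculation, the point at 1% of the stretch of the path in which the bonds change has an electronic energy at B3LYP-D3(BJ)/def2-SVP in the gas phase of 14.1 kcal/mol above the complex of the two partners, with 1.88 Å for H3-C6 (bond order 0.05), 1.65 Å for H7-O9 (0.10), 1.11 Å for H3-C3 (0.87), 0.98 Å for O7-H7 (0.76).

Where does the transition state lie? The transition state comes at 43% of the stretch of the path in which the bonds change.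

How high is that top? The climb comes out as a 34.6 kcal/mol barrier above the complex of the two partners, in electronic energy at B3LYP-D3(BJ)/def2-SVP in the gas phase. Beside it stands a 39.3 kcal/mol barrier above the complex of the two partners, in electronic energy at ωB97M-V/def2-TZVP//B3LYP-D3(BJ)/def2-SVP in the gas phase.

How long are the four bonds to H3 and H7 at that top? The point at 43% of the stretch of the path in which the bonds change has an electronic energy at B3LYP-D3(BJ)/def2-SVP in the gas phase of 34.6 kcal/mol above the complex of the two partners, with 1.34 Å for H3-C6 (bond order 0.46), 1.16 Å for H7-O9 (0.48), 1.33 Å for H3-C3 (0.47), 1.23 Å for O7-H7 (0.39).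

How far have the bonds come there? Judged by how far the bond changes have come at the transition state, 51% on average (under 40% early, over 60% late), the transition state is central; the per cent of the stretch says where it lies on the way, which is another measure.

Do the bonds change together or one after the other? Along the path H7-O9 and H3-C6 change together. For the new bonds, H3-C6 has made half of its change by 44% of the stretch of the path in which the bonds change, and H7-O9 has made half of its change by 42% of that stretch. For the bonds that break, H3-C3 has made half of its change by 43% of that stretch, and O7-H7 has made half of its change by 42% of that stretch.

The bonds to look at now are H3-C6 and H7-O9. Next, the point at 76% of the stretch of the path in which the bonds change has an electronic energy at B3LYP-D3(BJ)/def2-SVP in the gas phase of 22.4 kcal/mol above the complex of the two partners, with 1.12 Å for H3-C6 (bond order 0.84), 0.98 Å for H7-O9 (0.75), 1.75 Å for H3-C3 (0.09), 1.60 Å for O7-H7 (0.12).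

The path goes on beyond the point at 76% of that stretch: the energy there is still 11.0 kcal/mol above the minimum at the product end of the path. The step has an 11.4 kcal/mol reaction energy between the minima at the two ends of the path, in electronic energy at B3LYP-D3(BJ)/def2-SVP in the gas phase.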